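Student: What does it take to join the fluorophenyl nitrile oxide to the alkene of my substrate?

Tutor: What does the transition state of this step look like, and how high does it stand? Let us read the structures patiently and work toward that. Here is the reaction as drawn, with labels on the reacting atoms: `COc1cc(CN(c2cccc(C(F)(F)F)c2)C(=O)[CH:1]=[CH2:2])c(c2ccoc21)OC.c1c(ccc(c1)[C:5]#[N+:6][O-:3])F>>c1(c(OC)c2ccoc2c(c1)OC)CN(C(=O)[C@@H:1]1[CH2:2][C:5](=[N:6][O:3]1)c1ccc(F)cc1)c1cccc(C(F)(F)F)c1`

This is a cycloaddition of a nitrile oxide to a terminal alkene.

Begin with the substrate. C2 is the terminal methylene carbon of the alkene, and C1 is the alkene carbon that carries the carbonyl group of an amide. The amide nitrogen bears a phenyl ring with a trifluoromethyl group, and also a methylene group tied to a fused ring system with two methoxy groups. In the other partner, C5 carries the fluorophenyl ring and is triply bonded to N6, which has a formal positive charge. O3, bonded to N6, has a formal negative charge.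

Now compare the two sides. C2-C5 forms and C1-O3 forms. C2-C1 becomes a single bond, and C5-N6 is a double bond in the product. The product holds a new five-membered ring. OrbMol v2 (a neural network potential) yielded geometries and energies. The potential approximates ωB97M-V with def2-TZVPD. Geometries and energies both include a correction from a small network taught on similar steps at the potential's target DFT level.

That opens some questions. How long are the new bonds at the transition state? The optimised structure shows lengths of 2.14 Å for C2-C5 and 2.30 Å for C1-O3 at the saddle point. For comparison, the calculation gives C2-C5 at 1.50 Å at the path's product end and C1-O3 measuring 1.44 Å at the end of the path.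

How far has each bond changed at the saddle point? Here, Wiberg bond orders and charges are those of GFN2-xTB. The new bonds show a bond order of 0.28 for C2-C5 at the transition state and a bond order of 0.17 for C1-O3. Within the frameworks of the two partners there are a bond order of 1.66 for C2-C1, a bond order of 2.06 for C5-N6 and a bond order of 1.39 for N6-O3.

Now the height of the climb. For the energies, counting starts at the partners' complex, in gas-phase electronic energy.

This step has a barrier of 19.0 kcal/mol. One conformer and arrangement of the partners was followed, and a lower one may exist.

And where does the step finish? The product side comes with a reaction energy of -40.0 kcal/mol between the path's two minima.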